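Study notes on one step, as drawn: `[cH:6]1c(no[c:9]1C(N1CCN(c2ccc(cc2F)N2C(=O)O[C@@H](CNC(=O)C)C2)CC1)=O)COC(=O)N.F[C:2](F)F>>C1N(CCN(C1)C([C:9]1[C@@H:6]([C:2](F)(F)F)C(COC(=O)N)=NO1)=O)c1c(F)cc(N2C[C@@H](OC2=O)CNC(C)=O)cc1`.

The substrate has a five-membered ring holding one oxygen and one nitrogen, bonded to each other. C6 is the ring carbon with the ring's one hydrogen. One neighbour is C9, which carries the ring oxygen and the amide carbonyl group. The other neighbour is the ring carbon that bears the nitrogen and a methylene with the carbamate group on it. C2 is the carbon of the trifluoromethyl radical, with its three fluorines and the unpaired electron.

Now the bonds. C6-C2 forms, and nothing breaks as drawn. C9-C6 becomes single, C6 keeps its hydrogen, and the product has the unpaired electron drawn on C9.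

The change drawn is an attack of a small carbon radical at a ring carbon of a five-membered aromatic ring.

Questions for later me: how close are C6 and C2 at the saddle point, and how long is C9-C6 there? The transition state has a C6-C2 distance of 2.26 Å at the saddle, along with a C9-C6 separation of 1.37 Å at the saddle point. For the ring bond, the substrate side has C9-C6 at 1.35 Å at the path's reactant end. The product has C9-C6 at 1.49 Å at the path's end, along with C6-C2 at 1.53 Å in the path's last minimum.

Next, the energies: the scale is gas-phase electronic energy, from the isolated molecules. A neural network potential named OrbMol v2 provided both geometries and energies.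

How high is the climb to the transition state? The calculation gives a barrier of 2.1 kcal/mol. And where does the step finish? Its balance is a reaction energy that comes to -29.3 kcal/mol between the separated, relaxed molecules of both sides. The path was followed from a single initial conformer. The potential was built to copy ωB97M-V with def2-TZVPD. One shift fitted to DFT on related steps raised the energy of the separated reactants by four tenths of a kcal/mol.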